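I start with what is drawn. The starting structure is `[H]/N=[C:3]([C:2](=O)O)/[C:1](C)=[CH:8]\C`. C3 is the imine carbon. It carries the nitrogen, the carboxyl carbon C2, and C1. C1 bears a methyl group and is doubly bonded to C8. C8 carries one hydrogen and a methyl group. So the acid group sits on a chain of three carbons, C3, C1, C8, with an imine at one end and an alkene at the other.

I see two ways forward. Both cut C2-C3, which breaks in each. Both leave C3 as the middle carbon of a cumulated carbon-carbon-nitrogen unit.

Path 2 keeps the molecule whole. The carboxyl carbon moves along the chain: C2-C8 forms. The drawn change is `[H]/N=[C:3]([C:2](=O)O)/[C:1](C)=[CH:8]\C>>C[CH:8]([C:2](=O)O)[C:1](C)=[C:3]=N`. The reacting atoms C2, C3, C1 and C8 make a ring of four at the transition state.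

Path 1 splits the molecule. With the acid's hydroxyl oxygen labelled, the start reads `[H]/N=[C:3]([C:2](=O)[OH:5])/[C:1](C)=[CH:8]\C`. O5-H5 breaks, C8-H5 forms, and carbon dioxide leaves, `O=[C:2]=[O:5]`, beside `C[CH2:8][C:1](C)=[C:3]=N`. Here H5, O5, C2, C3, C1 and C8 make a ring of six at the transition state.

Before any number, what would one expect? The forecaster reasoned that the six-membered loop should be geometrically comfortable for moving the hydrogen to the alkene end. It reasoned that the stability of the departing small molecule would already be felt on the way up. The forecaster thought that the four-centre shift of a carbon group would suffer an orbital mismatch in a cramped small ring. It thought that the carboxyl carbon should be a poor migrating group, and that no stable fragment would be released to help. The forecaster expected that path 1 would have the lower barrier, and it expected a wide gap between the two.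

I need a convention for energies: the level is ωB97M-V/def2-TZVP//B3LYP-D3(BJ)/def2-SVP in the gas phase and the energies are given in electronic energy, unless something else is named; a barrier is counted from the minimum at the reactant end of the path. As to which barrier sits below the other, the blind forecast that path 1 would have the lower barrier holds: the barrier in electronic energy above the minimum at the reactant end of the path at ωB97M-V/def2-TZVP//B3LYP-D3(BJ)/def2-SVP in the gas phase on path 1, 44.3 kcal/mol, is lower than that on path 2, 84.9 kcal/mol. The blind forecast of 18.0 kcal/mol for the gap by which path 1 would lie below the other, both barriers taken in electronic energy above the minimum at the reactant end of the path at ωB97M-V/def2-TZVP//B3LYP-D3(BJ)/def2-SVP in the gas phase, came out 22.6 kcal/mol too small.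

Now I follow each path to its saddle point. I take path 2 to begin with. The optimised structure has 2.11 Å for C2-C8 and 1.96 Å for C2-C3 at the transition state of path 2. I commit to that geometry and move on. The end of the path comes to a reaction energy of 8.0 kcal/mol in electronic energy between the minima at the two ends of the path at ωB97M-V/def2-TZVP//B3LYP-D3(BJ)/def2-SVP in the gas phase on path 2.

Next, path 1. Its saddle point shows 1.21 Å for C8-H5 and 1.54 Å for O5-H5 and 1.76 Å for C2-C3 at the transition state of path 1. How far has each bond come? One note before I ask that: the charges are IAO charges and the bond orders are of Wiberg's kind, in the IAO basis, at B3LYP-D3(BJ)/def2-SVP. For the new bond to hydrogen, at the transition state of path 1, C8-H5 is further along than C2-C3. For the old one, at the transition state of path 1, O5-H5 is further along than C2-C3. On where the saddle points lie, the transition state is central in both paths.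

The charges at the carboxyl carbon and at the alkene end can be set side by side. The computed values are 0.49 e on C2 at the transition state of path 1 and -0.24 e on C8. The other saddle point carries 0.41 e on C2 at the transition state of path 2 and -0.09 e on C8.

What about the two ends of the paths? In the calculation, the reaction energy in electronic energy between the minima at the two ends of the path at ωB97M-V/def2-TZVP//B3LYP-D3(BJ)/def2-SVP in the gas phase on path 1, -4.6 kcal/mol, is lower than that on path 2, 8.0 kcal/mol.

Now I put the barriers side by side from the common start: the barrier in electronic energy above the minimum at the reactant end of the path at ωB97M-V/def2-TZVP//B3LYP-D3(BJ)/def2-SVP in the gas phase of path 2 lies 40.6 kcal/mol above that of path 1. I close the fork: path 1 is favoured over path 2, of the paths computed.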